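What can be read off before anything is calculated? The nitrile oxide `Cl[C:8]#[N+:7][O-:5]` carries a chlorine on C8, and C8 is bonded to N7, which is bonded to O5. The partner `C=CCN1C(=O)C=CC1=O` offers two carbon-carbon double bonds. One of them, labelled in `O=C1C=CC(=O)N1C[CH:1]=[CH2:3]`, is the allyl double bond: C3 is a terminal methylene end, and C1 bears the methylene group that leads to the imide nitrogen. The other, labelled in `C=CCN1C(=O)[CH:2]=[CH:9]C1=O`, lies inside the five-membered imide ring: C2 and C9 each carry one hydrogen, and each stands next to a carbonyl group.

The question is then which atoms can meet which. Path 1 is `Cl[C:8]#[N+:7][O-:5].O=C1C=CC(=O)N1C[CH:1]=[CH2:3]>>O=C1C=CC(=O)N1C[C@@H:1]1[O:5][N:7]=[C:8](Cl)[CH2:3]1`. Here C8-C3 and O5-C1 form, C3-C1 drops to a single bond, and C8-N7 drops from a triple to a double bond. Path 2 is `Cl[C:8]#[N+:7][O-:5].O=C1C=CC(=O)N1C[CH:1]=[CH2:3]>>O=C1C=CC(=O)N1C[C@@H:1]1[C:8](Cl)=[N:7][O:5][CH2:3]1`. It uses the same allyl double bond with its ends exchanged: C8-C1 and O5-C3 form. Path 3 is `Cl[C:8]#[N+:7][O-:5].C=CCN1C(=O)[CH:2]=[CH:9]C1=O>>C=CCN1C(=O)[C@H:2]2[C:8](Cl)=[N:7][O:5][C@H:9]2C1=O`. There C8-C2 and O5-C9 form, C2-C9 drops to a single bond, and C8-N7 drops from a triple to a double bond. In all three the reacting atoms form a ring of five atoms at the transition state.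

What could be argued from the drawings alone? The forecaster reasoned that C8 would seek the terminal carbon C3, where the frontier orbital should have its larger coefficient. The forecaster expected that path 2 would suffer an orbital mismatch at the substituted carbon C1. The forecaster argued that the chlorine on C8 would make the dipole electrophilic, and that it would gain more from the allyl double bond than from the ring double bond. The forecaster thought that the substituents on the ring double bond and the bicyclic product would demand a distorted transition state. The forecaster judged that the mismatch on path 2 would weigh heavier than the drawbacks of path 3, and that the barriers would rise in the order path 1, path 3, path 2.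

The level is ωB97M-V/def2-TZVP//B3LYP-D3(BJ)/def2-SVP in the gas phase and the energies are given in electronic energy, unless something else is named; a barrier is counted from the separated molecules. The blind forecast that the barriers would rise in the order path 1, path 3 and path 2 does not hold: in rising order of the barrier in electronic energy above the separated molecules at ωB97M-V/def2-TZVP//B3LYP-D3(BJ)/def2-SVP in the gas phase: path 3, 5.4 kcal/mol; path 1, 6.8 kcal/mol; path 2, 8.2 kcal/mol.

Three heights alone leave the next question open: what does each saddle point look like? By bond order is meant the Wiberg bond order in the IAO basis, by charge the IAO charge, at B3LYP-D3(BJ)/def2-SVP. How far have the bonds come? The transition state is early in all three paths. Each path can be checked on its own. On average the two forming bonds stand at 23% of their change in bond order at the transition state of path 1, and the structure has a synchronicity of 0.83 at the transition state of path 1. With the ends of the allyl double bond exchanged, on average the two forming bonds stand at 24% of their change in bond order at the transition state of path 2, with a synchronicity of 0.92 at the transition state of path 2. On the ring double bond, on average the two forming bonds stand at 22% of their change in bond order at the transition state of path 3, with a synchronicity of 0.88 at the transition state of path 3.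

Which charges stand on the atoms of the new ring at these points? Path 1 has O5 with a charge of -0.33 e at the transition state of path 1, beside C3 with a charge of -0.29 e and C1 with a charge of -0.11 e. Path 2 has O5 with a charge of -0.31 e at the transition state of path 2, beside C1 with a charge of -0.15 e and C3 with a charge of -0.25 e. Path 3 has O5 with a charge of -0.28 e at the transition state of path 3, beside C2 with a charge of -0.20 e and C9 with a charge of -0.15 e.

What of the products? In rising order of the reaction energy in electronic energy between the separate, relaxed molecules of the two sides at ωB97M-V/def2-TZVP//B3LYP-D3(BJ)/def2-SVP in the gas phase: path 1, -63.8 kcal/mol; path 2, -61.7 kcal/mol; path 3, -58.4 kcal/mol. Does the reaction energy go along with the barrier here? Among the three paths, in two of the three pairs that differ in both, the lower barrier in electronic energy above the separated molecules at ωB97M-V/def2-TZVP//B3LYP-D3(BJ)/def2-SVP in the gas phase goes with the higher reaction energy between the separate, relaxed molecules of the two sides, in the other one with the lower: the two do not go one way together. The paths can now be compared directly.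

Path 3 is favoured over path 1, of the paths computed. How wide is that margin against each rival? The barrier in electronic energy above the separated molecules at ωB97M-V/def2-TZVP//B3LYP-D3(BJ)/def2-SVP in the gas phase of path 3 lies 1.4 kcal/mol below that of path 1. For the remaining pair, the barrier in electronic energy above the separated molecules at ωB97M-V/def2-TZVP//B3LYP-D3(BJ)/def2-SVP in the gas phase of path 3 lies 2.8 kcal/mol below that of path 2.

One check is left for a sceptic: what do the energies look like at the level that supplied the geometries? Path 1 comes to a 1.1 kcal/mol barrier in electronic energy above the separated molecules at B3LYP-D3(BJ)/def2-SVP in the gas phase on path 1. Path 2 comes to a 2.7 kcal/mol barrier in electronic energy above the separated molecules at B3LYP-D3(BJ)/def2-SVP in the gas phase on path 2. Path 3 comes to a -0.1 kcal/mol barrier in electronic energy above the separated molecules at B3LYP-D3(BJ)/def2-SVP in the gas phase on path 3.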